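Look at `C[NH:3][C:4](=[O:1])/[C:9](N)=[CH:6]\O` with me and read off what sits where. N3 is an amide nitrogen: it carries a methyl group and a hydrogen, and it is bonded to the carbonyl carbon C4, which holds O1. C4 is joined to C9, which bears an amino group. C9 is double-bonded to C6, and C6 carries a hydroxyl group and a hydrogen.

Now the product, `C[NH:3][C@H:6](O)[C:9](N)=[C:4]=[O:1]`. Where has the methylamino group gone? It has moved along the chain. N3-C4 breaks and N3-C6 forms. C9-C6 drops to a single bond, and C4-C9 rises to a double bond, so that C4 stands between two double bonds, one to C9 and one to O1. C6, with four different neighbours, is now a stereocentre.

Which atoms have to come close for this? N3, C4, C9 and C6, and these four form a ring at the saddle point; O1 lies outside it, on C4.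

The saddle point and the minima on both sides were optimised at B3LYP-D3(BJ)/def2-SVP; each other level is a single point on those structures. Two things are open. How high is the barrier for this migration? And by how much does the number differ from one level to another? You need the convention before any energy: barriers are counted from the minimum at the reactant end of the path; unless something else is named they are given in electronic energy, in the gas phase, at B3LYP-D3(BJ)/def2-SVP.

For the climb itself, keeping the structures of the saddle point and of the minima on both sides as B3LYP-D3(BJ)/def2-SVP gave them, the barrier in electronic energy above the minimum at the reactant end of the path in the gas phase is 55.6 kcal/mol at B3LYP-D3(BJ)/def2-SVP, 55.8 kcal/mol at B3LYP/def2-SVP, 57.7 kcal/mol at M06-2X/def2-TZVP and 56.0 kcal/mol at ωB97M-V/def2-TZVP.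

What about the energy of the product end? At the geometry's own level you find a 30.8 kcal/mol reaction energy in electronic energy between the minima at the two ends of the path at B3LYP-D3(BJ)/def2-SVP in the gas phase. The next level yields a 31.1 kcal/mol reaction energy in electronic energy between the minima at the two ends of the path at B3LYP/def2-SVP//B3LYP-D3(BJ)/def2-SVP in the gas phase. Then comes a 27.0 kcal/mol reaction energy in electronic energy between the minima at the two ends of the path at M06-2X/def2-TZVP//B3LYP-D3(BJ)/def2-SVP in the gas phase. The remaining level has a 26.9 kcal/mol reaction energy in electronic energy between the minima at the two ends of the path at ωB97M-V/def2-TZVP//B3LYP-D3(BJ)/def2-SVP in the gas phase.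

Now set each barrier against that of the geometry's own level, taking the levels in the same order. Going from B3LYP-D3(BJ)/def2-SVP to B3LYP/def2-SVP//B3LYP-D3(BJ)/def2-SVP, in electronic energy in the gas phase, moves the barrier, counted from the minimum at the reactant end of the path, by 0.2 kcal/mol, which counts as about the same. Going from B3LYP-D3(BJ)/def2-SVP to M06-2X/def2-TZVP//B3LYP-D3(BJ)/def2-SVP, in electronic energy in the gas phase, raises the barrier, counted from the minimum at the reactant end of the path, by 2.1 kcal/mol. Going from B3LYP-D3(BJ)/def2-SVP to ωB97M-V/def2-TZVP//B3LYP-D3(BJ)/def2-SVP, in electronic energy in the gas phase, moves the barrier, counted from the minimum at the reactant end of the path, by 0.4 kcal/mol, which counts as about the same.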